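On seeing `[OH:8][CH2:4][CH:2]1CC1` beside `C1C[CH2:2]1` and `[CH2:4]=[O:8]`, the forecaster pictured a fragmentation through a closed arrangement of the reacting atoms. The drawn structures say what has to happen. H8 leaves O8 and is taken up by the ring carbon C2, the exocyclic bond C4-C2 breaks, and O8-C4 rises to a double bond. The three-membered ring is drawn the same on both sides.

How high would the climb be? The forecaster reasoned that the migrating hydrogen would have to bridge oxygen and carbon at an acute angle, so that the barrier should be very high. It reasoned further that the exocyclic orbital on the cyclopropyl carbon should carry extra s character, and that negative charge gathering there should be somewhat easier to bear. The forecaster assumed that the ring would stay a spectator. It expected no extra help at the oxygen end.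

Where would the atoms stand at the top? The forecaster thought that the hydrogen should sit roughly midway between oxygen and carbon. It argued that the carbonyl could appear only once the carbon-carbon bond was largely gone, so that C4-C2 should be well stretched. From a hydrogen about midway and a stretched carbon-carbon bond, the forecaster concluded that the transition state should be central.

What has to be known to test this? Geometry comes before energy. The reacting atoms C2, C4, O8 and H8 form a ring of four atoms at the saddle point. For the hydrogen, the starting point is an O8-H8 distance of 0.97 Å at the reactant end of the path, and the optimised saddle point has an O8-H8 distance of 1.48 Å at the transition state. How close has the hydrogen come to its new partner? The same structure shows a C2-H8 distance of 1.24 Å, against a C2-H8 distance of 1.09 Å at the product end of the path. The blind forecast of 1.45 Å for C2-H8 at the transition state was 0.21 Å too long.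

The next question is the carbon-carbon bond. It begins with a C4-C2 distance of 1.52 Å at the reactant end of the path and reaches a C4-C2 distance of 1.85 Å at the transition state. On this stretch, the forecast of 2.10 Å for C4-C2 was 0.25 Å too long.

Lengths alone do not tell how far a bond has changed, and a second yardstick is needed: by bond order is meant the Wiberg bond order in the IAO basis, by charge the IAO charge, at B3LYP-D3(BJ)/def2-SVP. On that yardstick, O8-H8 stands at 80% of its change in bond order at the transition state. Next to it, C2-H8 stands at 43% of its change in bond order, and C4-C2 stands at 46% of its change in bond order. Averaged over these bonds, the three forming and breaking bonds have made 56% of their change in bond order on average. As to where the saddle point lies along the path, the blind forecast that the transition state would be central holds: this is a central transition state.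

What remains is the height, and a height needs a convention: barriers are counted from the minimum at the reactant end of the path; unless something else is named they are given in electronic energy, in the gas phase, at ωB97M-V/def2-TZVP//B3LYP-D3(BJ)/def2-SVP. Does the choice of functional matter for this number? On fixed structures, keeping the structures of the saddle point and of the minima on both sides as B3LYP-D3(BJ)/def2-SVP gave them, the barrier in electronic energy above the minimum at the reactant end of the path in the gas phase is 86.0 kcal/mol at B3LYP-D3(BJ)/def2-SVP, 86.5 kcal/mol at M06-2X/def2-TZVP and 86.2 kcal/mol at ωB97M-V/def2-TZVP. For the climb itself, the blind forecast of 80.0 kcal/mol for the barrier in electronic energy above the minimum at the reactant end of the path at ωB97M-V/def2-TZVP//B3LYP-D3(BJ)/def2-SVP in the gas phase was 6.2 kcal/mol too low.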